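`C[C:5](C[C:3](=O)[NH2:1])=[O:2]`

Bonds to make and break among N1, O2, C3 and C5, in this step: `C[C:5](C[C:3](=O)[NH2:1])=[O:2]>>C[C:5]1([NH2:1])C[C:3](=O)[O:2]1`. The steps of its class are taken from two public data sets and computed anew: those in which the same pattern of bonds between the same elements forms, breaks and changes in order.

C5-N1 forms and C3-O2 forms. C3-N1 breaks. C5-O2 drops to a single bond.

The reactant is acetoacetamide, a ketone and a primary amide joined through one methylene group. C5 is the ketone carbon: it bears a methyl group and that methylene group, and it is double-bonded to O2. C3 is the amide carbon: it bears the same methylene group, a carbonyl oxygen that has no label, and N1. N1 is an amino nitrogen with two hydrogens, and O2 has no partner other than C5. Neither molecule carries a formal charge as drawn.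

Read as an exchange of partners, the nitrogen N1 gives up C3 and takes C5, while the oxygen O2 stays on C5 and takes C3 as a further partner. Nothing else in the drawing changes its connections: the methyl group, the methylene group, the carbonyl oxygen on C3 and the two hydrogens on N1 all stay in place, and no hydrogen changes atoms. At the saddle point the reacting atoms form a ring of four atoms: N1, C3, O2 and C5.

The product is a beta-lactone. What is new in it is a four-membered ring of C5, the methylene carbon, C3 and O2, closed by the new C3-O2 bond. C5 now bears an amino group and a methyl group on that ring, and C3 is a ring carbonyl carbon bonded to O2 in place of N1.

Counted from the minimum at the reactant end of the path: electronic energies, gas phase, geometries from B3LYP-D3(BJ)/def2-SVP throughout. From M06-2X/def2-TZVP to ωB97M-V/def2-TZVP this step's barrier goes from 71.3 kcal/mol to 69.3 kcal/mol: by -2.0 kcal/mol. The class's own record, 96 steps computed alike: a median move of -0.6 kcal/mol, eight of ten from -2.4 kcal/mol to +0.5 kcal/mol: this step lies inside that span. In eight of ten or more of these steps the class's median, added to the barrier at M06-2X/def2-TZVP, gave the barrier at ωB97M-V/def2-TZVP to within 1.8 kcal/mol: on a next step of the class computed alike allow for that much. For this step too the sum came within the allowance: 70.7 kcal/mol, 1.4 kcal/mol from its barrier at ωB97M-V/def2-TZVP; without the median added the miss is 2.0 kcal/mol; this step is one of the 96 steps counted.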